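Start with what the drawing itself can vouch for: `CC[N+:5](=[CH2:7])[O-:4].Fc1cc(F)cc([C:9]#[N:8])c1>>CC[N:5]1[CH2:7][N:8]=[C:9](c2cc(F)cc(F)c2)[O:4]1`. On the left, N5 carries an ethyl group and the formal positive charge, O4 carries the formal negative charge, and C7 is a methylene end with no further group on it. In the other molecule, C9 bears a phenyl ring with two fluorine atoms, and N8 is the bare end of the cyano group. Two bonds form, C7-N8 and O4-C9. C7-N5 drops to a single bond, and N8-C9 is drawn triple on the left and double on the right. The product `CCN1CN=C(c2cc(F)cc(F)c2)O1` holds a ring of five atoms. The step drawn here, read from left to right, is a 1,3-dipolar cycloaddition of a nitrone to a nitrile.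

What has to be known before anyone quotes the barrier of this step? Which kind of energy is meant, and how far apart do the possible quotes lie? A convention comes first: barriers are counted from the separated molecules; unless something else is named they are given in electronic energy, in the gas phase, at ωB97M-V/def2-TZVP//B3LYP-D3(BJ)/def2-SVP. On that footing the calculation finds a barrier in electronic energy above the separated molecules at ωB97M-V/def2-TZVP//B3LYP-D3(BJ)/def2-SVP in the gas phase that comes to 10.5 kcal/mol.

Does zero-point energy move that number? Going from electronic energy to electronic energy with zero-point energy at B3LYP-D3(BJ)/def2-SVP in the gas phase raises the barrier, counted from the separated molecules, by 1.7 kcal/mol. Once it is counted, the step shows a barrier in electronic energy with zero-point energy above the separated molecules at ωB97M-V/def2-TZVP//B3LYP-D3(BJ)/def2-SVP in the gas phase that comes to 12.2 kcal/mol. Is enthalpy a different matter? The step has a barrier in enthalpy above the separated molecules at ωB97M-V/def2-TZVP//B3LYP-D3(BJ)/def2-SVP in the gas phase that comes to 11.6 kcal/mol.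

The free energy is the next thing to check. In its harmonic form the step shows a barrier in free energy (harmonic, 1 atm) above the separated molecules at ωB97M-V/def2-TZVP//B3LYP-D3(BJ)/def2-SVP in the gas phase that comes to 24.6 kcal/mol. Going from electronic energy to free energy (harmonic, 1 atm) at B3LYP-D3(BJ)/def2-SVP in the gas phase raises the barrier, counted from the separated molecules, by 14.1 kcal/mol. A sceptic then asks what hangs on the treatment of the low modes. The alternative treatment brings a barrier in free energy (low modes after Grimme, 1 atm) above the separated molecules at ωB97M-V/def2-TZVP//B3LYP-D3(BJ)/def2-SVP in the gas phase that comes to 25.6 kcal/mol.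

One choice remains open. The standard state of a free energy names the concentration at which every dissolved species is taken, and so the reference against which its free energy is counted. What does that choice do to each treatment? The harmonic one shows a barrier in free energy (harmonic, 1 M) above the separated molecules at ωB97M-V/def2-TZVP//B3LYP-D3(BJ)/def2-SVP in the gas phase that comes to 22.7 kcal/mol. The other one shows a barrier in free energy (low modes after Grimme, 1 M) above the separated molecules at ωB97M-V/def2-TZVP//B3LYP-D3(BJ)/def2-SVP in the gas phase that comes to 23.7 kcal/mol.

And where does the step lead? The step has a reaction energy in electronic energy between the minima at the two ends of the path at ωB97M-V/def2-TZVP//B3LYP-D3(BJ)/def2-SVP in the gas phase that comes to -22.7 kcal/mol. The calculation also gives a reaction energy in electronic energy between the minima at the two ends of the path at B3LYP-D3(BJ)/def2-SVP in the gas phase that comes to -19.0 kcal/mol.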